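For the step `CC[N+:8](=[CH2:5])[O-:6].FC(F)(F)[N:7]=[CH2:1]>>CC[N:8]1[CH2:5][N:7](C(F)(F)F)[CH2:1][O:6]1`, which bonds change between which atoms, what barrier does the calculation give, and what is to be allowed for on a next step of its class?

An ethyl group sits on N8 of the nitrone, and that nitrogen also carries a formal positive charge, a double bond to C5 and a single bond to O6. O6 bears the formal negative charge and has no other neighbour. C5 is a methylene end, with two hydrogens beside its bond to N8. In the imine, a trifluoromethyl group sits on N7, and N7 is joined by a double bond to C1, a second methylene end. The substituents of the two molecules therefore stand on their nitrogens, and both reacting carbons carry hydrogens alone. As drawn, from left to right, this step is a 1,3-dipolar cycloaddition of a nitrone to an imine.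

Two bonds form in the same step. C5-N7 joins the methylene end of the nitrone to the imine nitrogen, and O6-C1 joins the nitrone oxygen to the methylene end of the imine. C5-N8 drops to a single bond, and N7-C1 drops to a single bond. N8-O6 is drawn as a single bond on both sides of the arrow. At the saddle point the reacting atoms form a ring of five atoms, and the shape of the transition state is endo. New in the product is a neutral ring of five atoms, in which N7 now bears three single bonds and O6 links N8 to C1, with the formal charges of the nitrone gone.

Barriers from the complex of the two partners, in electronic energy, in the gas phase, on geometries optimised at B3LYP-D3(BJ)/def2-SVP. Counted from the separated molecules this step's barrier at B3LYP-D3(BJ)/def2-SVP is negative, -1.7 kcal/mol: the two first bind to a complex 11.6 kcal/mol below them, and the saddle point still lies below where they started; so the barriers here count from that complex. The depth of the complex is no sharp number here: in a double-zeta basis close partners borrow each other's basis functions, and that lowers both the complex and the transition state by a few kcal/mol against the separated molecules. The barrier of this step: 9.9 kcal/mol at B3LYP-D3(BJ)/def2-SVP; 12.2 kcal/mol at B3LYP-D3(BJ)/def2-TZVP; the move, +2.3 kcal/mol. That move has a median of +2.4 kcal/mol in its class (53 steps computed alike) and runs from +1.5 kcal/mol to +2.9 kcal/mol in eight of ten: this step lies inside that span. For a next step of this class computed alike: add the class's median to the barrier at B3LYP-D3(BJ)/def2-SVP and allow for 0.9 kcal/mol: in eight of ten or more of these steps the sum lay that near the barrier at B3LYP-D3(BJ)/def2-TZVP. For this step the sum is 12.3 kcal/mol and the barrier at B3LYP-D3(BJ)/def2-TZVP 12.2 kcal/mol: 0.1 kcal/mol apart, within the allowance; without the median added the miss is 2.3 kcal/mol; this step is itself among the 53 steps counted.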